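`Fc1cccc(/[CH:6]=[CH:4]\[CH2:1][N:2]=[N+:8]=[N-:9])c1>>Fc1cccc([C@@H:6]([N:9]=[N+:8]=[N-:2])[CH:4]=[CH2:1])c1`

`CC(C)(C)/[CH:6]=[CH:4]\[CH2:1][N:2]=[N+:8]=[N-:9]>>CC(C)(C)[C@H:6]([CH:4]=[CH2:1])[N:9]=[N+:8]=[N-:2]`

The two reactions shown share their class: either one, taken from left to right as drawn, is a [3,3]-sigmatropic shift of an allylic azide (Winstein rearrangement).

The two drawings differ at one place, the group on C6: the 3-fluorophenyl member carries a 3-fluorophenyl ring there, the tert-butyl member a tert-butyl group. On the left-hand side of each stands an allylic azide: the chain N2, N8, N9 hangs by N2 from the methylene carbon C1, C1 is joined to C4, and a double bond links C4 to C6. On the right-hand side stands an isomeric azide: the chain hangs by its other end, N9, from C6, and C4 and C1 make up a vinyl group with C1 as its methylene end. Between the two sides, N2-C1 breaks and N9-C6 forms. C4-C6 drops to a single bond, and C1-C4 rises to a double bond. On the right-hand side C6 bears hydrogen, N9, C4 and the changed group, which makes it a stereocentre. The changed group sits directly on C6 on both sides, and so on an atom whose bonds change. C4 stands between it and C1. The fluorine of the 3-fluorophenyl member lies further off, at the meta position of the ring relative to C6.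

What is compared throughout is the electronic reaction energy in the gas phase; reaction energies are ranked with their signs, the more negative being the lower, and not ranked at 1.0 kcal/mol or less apart; structures are not part of the comparison: reactants and products are those optimised at B3LYP-D3(BJ)/def2-SVP for both levels; for both members the reaction energy is taken between the reactant and the product, each at its lowest located minimum, right-hand side less left-hand side.

Taken at B3LYP/def2-SVP, the reaction energy is 2.9 kcal/mol in the 3-fluorophenyl member's case and -2.6 kcal/mol in the tert-butyl member's, so that the tert-butyl member lies 5.5 kcal/mol lower.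

At B3LYP-D3(BJ)/def2-SVP the 3-fluorophenyl member shows a reaction energy of 2.7 kcal/mol, the tert-butyl member one of -3.2 kcal/mol; the tert-butyl member's reaction energy is the lower of the two, by 5.9 kcal/mol.

On paper, the tert-butyl member's reaction forwards and the 3-fluorophenyl member's backwards add up to an exchange, whose energy is the tert-butyl member's reaction energy less the 3-fluorophenyl member's.

On going from B3LYP/def2-SVP to B3LYP-D3(BJ)/def2-SVP the reaction energy of the 3-fluorophenyl member shifts by -0.2 kcal/mol, the one of the tert-butyl member by -0.6 kcal/mol; that takes the difference from -5.5 kcal/mol to -5.9 kcal/mol: a change of 0.4 kcal/mol.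

The count for this class covers 106 pairs built from 82 reactions: 0.4 kcal/mol is the median size of a difference's change, 0.6 kcal/mol that of a reaction energy's shift; in eight pairs out of ten the change is 0.9 kcal/mol or less; of 81 pairs with a lower member at B3LYP/def2-SVP, that member is still the lower at B3LYP-D3(BJ)/def2-SVP in 77, the other one in 1, and the call is too close in 3; this pair was itself counted.

If a further pair from the class is to be judged, carry the difference at B3LYP/def2-SVP over unchanged; eight times out of ten the difference at B3LYP-D3(BJ)/def2-SVP lies within 0.9 kcal/mol of that; in 77 of the 81 ranked pairs the lower member stays the same; the 0.4 kcal/mol of a difference compares with 0.6 kcal/mol for a reaction energy on its own: larger, though not double; the counts compare one setting with the other and give no verdict on either level.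

This pair: a change of 0.4 kcal/mol in the difference, within the 0.9 kcal/mol that covers eight pairs in ten; the ranking is the same both times: the tert-butyl member lies lower at B3LYP/def2-SVP and at B3LYP-D3(BJ)/def2-SVP.

How often such an estimate holds was counted on some computed cases of the class; for further cases it may hold less often.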